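The groups at the reacting atoms can be read directly off the drawn reaction, `COC(=O)[c:1]1[n:9][cH:7][cH:6][n:4][n:5]1.C[C:8](C=O)=[CH2:10]>>COC(=O)[C@:1]12[N:9]=[CH:7][C@H:6]([N:4]=[N:5]1)[C@:8](C)(C=O)[CH2:10]2`. The step drawn here, read from left to right, is a Diels-Alder reaction of an azine with an alkene. The azine is a six-membered ring of three carbon and three nitrogen atoms, with N4 and N5 adjacent. C1 stands between N5 and N9 and carries the methyl ester group; C6 stands between N4 and C7 and carries a hydrogen atom. The alkene has four carbon atoms: its double bond joins C8, which carries a methyl group and a formyl group, to C10, a methylene end. The product is one molecule that holds every atom of the two reactants. Two bonds are new in it: C1-C10 forms between the ester-bearing carbon and the methylene end, and C6-C8 forms between the ring carbon with its hydrogen atom and the carbon with the methyl and formyl groups. No bond is gone. C1 and C6 are the bridgeheads of a bicyclic skeleton with three bridges of two atoms each: N5 and N4, N9 and C7, C10 and C8. Of the bonds of the azine ring, C1-N5, N4-C6, C1-N9 and C7-C6 drop to single bonds, and N5-N4 and N9-C7 rise to double bonds. C10-C8 drops to a single bond. The energies are electronic, in the gas phase; the geometries come from B3LYP-D3(BJ)/def2-SVP and stay the same at both levels; a reaction energy is the difference between the separate, relaxed molecules of the two sides. The reaction energy of this step is -0.7 kcal/mol at B3LYP/def2-SVP, -11.4 kcal/mol at B3LYP-D3(BJ)/def2-SVP; that is a shift of -10.7 kcal/mol. For this class (586 counted steps), the median shift is -10.4 kcal/mol and eight of ten fall between -12.3 kcal/mol and -8.6 kcal/mol; among those counted, this step lies inside that span. Given a further step of the class, take 10.4 kcal/mol off the value at B3LYP/def2-SVP, and the result estimates that step's reaction energy at B3LYP-D3(BJ)/def2-SVP; 1.9 kcal/mol is the margin, that span's farthest reach from its median; such a margin covers the move from one level to the other and says nothing of the error left at the second. Applied to this step, the rule turns -0.7 kcal/mol into -11.1 kcal/mol (less 10.4 kcal/mol); the calculation at B3LYP-D3(BJ)/def2-SVP has -11.4 kcal/mol; the two values lie 0.3 kcal/mol apart, inside the margin. For steps of this kind the more reliable ωB97M-V/def2-TZVP puts the reaction energy about 4 kcal/mol lower than B3LYP-D3(BJ)/def2-SVP does, which would make it about -15 kcal/mol for this step.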